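`C[C:2](=[O:3])[O:6][CH2:9][CH2:5]F`

The methylene carbon C9 carries the ester oxygen O6, and O6 is joined to the carbonyl carbon C2, which holds a methyl group and the carbonyl oxygen O3. Next to C9 stands C5, and C5 bears the fluorine and the hydrogen H5. The step as drawn is `C[C:2](=[O:3])[O:6][CH2:9][CH2:5]F>>C[C:2]([OH:3])=[O:6].F[CH:5]=[CH2:9]`. As drawn, from left to right, this step is an ester pyrolysis (syn elimination of an acid from a carboxylic or carbonic ester). H5-O3 forms, while H5-C5 and C9-O6 break. C5-C9 rises to a double bond, O6-C2 rises to a double bond and C2-O3 drops to a single bond. The atoms H5, C5, C9, O6, C2 and O3 make up the ring of six atoms in the transition state.

From these structures the forecaster reasoned that the fluorine on C5 should make H5 easier to hand over to O3. It also expected the fluorine to disfavour positive charge on C9 during the stretching of C9-O6. The forecaster concluded that H5-C5 would change before C9-O6 along the path. The forecaster reasoned that the transition state would be central, since H5 would move ahead and C9-O6 would stay partly broken at the saddle. It expected the fluorine to raise the barrier by disfavouring that charge. The forecaster also expected the path to run in one stage, through a single transition state with no intermediate.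

For the numbers that come next, barriers are counted from the minimum at the reactant end of the path; unless something else is named they are given in electronic energy, in the gas phase, at B3LYP-D3(BJ)/def2-SVP. Throughout, the charges are IAO charges and the bond orders are of Wiberg's kind, in the IAO basis.

Watch H5-O3, H5-C5 and C9-O6 along the path. In the calculation, 3% into the stretch of the path in which the bonds change, the electronic energy at B3LYP-D3(BJ)/def2-SVP in the gas phase stands at 18.6 kcal/mol above the minimum at the reactant end of the path; H5-O3 is 1.83 Å long (bond order 0.04), H5-C5 is 1.09 Å long (0.89), C9-O6 is 1.60 Å long (0.86).

Where does the transition state lie? The transition state lies at 57% of the stretch of the path in which the bonds change. On the position of the saddle, the blind forecast that the transition state would be central holds: judged by how far the bond changes have come at the transition state, 54% on average (under 40% early, over 60% late), the transition state is central; the per cent of the stretch says where it lies on the way, which is another measure. For the bonds around H5 and O6 at the transition state, 57% into the stretch of the path in which the bonds change, the electronic energy at B3LYP-D3(BJ)/def2-SVP in the gas phase stands at 51.9 kcal/mol above the minimum at the reactant end of the path; H5-O3 is 1.27 Å long (bond order 0.39), H5-C5 is 1.35 Å long (0.43), C9-O6 is 1.97 Å long (0.39).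

How high is the climb? The calculation gives a barrier in electronic energy above the minimum at the reactant end of the path at ωB97M-V/def2-TZVP//B3LYP-D3(BJ)/def2-SVP in the gas phase that comes to 56.2 kcal/mol. The path's own profile has a barrier in electronic energy above the minimum at the reactant end of the path at B3LYP-D3(BJ)/def2-SVP in the gas phase that comes to 51.9 kcal/mol. The blind forecast of 47.0 kcal/mol for the barrier in electronic energy above the minimum at the reactant end of the path at B3LYP-D3(BJ)/def2-SVP in the gas phase came out 4.9 kcal/mol too low.

Do the bonds change together or one after the other? C9-O6 reaches half of its change at 53% of the stretch of the path in which the bonds change, H5-C5 reaches half of its change at 55% of that stretch, and H5-O3 reaches half of its change at 57% of that stretch. C9-O6 and H5-C5 are about equally far along at the transition state. As to the sequence of the two breaking bonds, the blind forecast that H5-C5 would change before C9-O6 along the path stays open: the calculation does not settle it. The forecast that the path would run in one stage holds: the path runs in one stage.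

At 57% of the stretch of the path in which the bonds change the path is not yet at its end: the energy there lies 39.9 kcal/mol above the minimum at the product end of the path. The whole step carries a reaction energy in electronic energy between the minima at the two ends of the path at B3LYP-D3(BJ)/def2-SVP in the gas phase that comes to 12.0 kcal/mol.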